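The bonds at stake can be read off `COC(=O)C[C:7]#[N+:8][S-:6].[CH2:3]=[CH2:4]>>COC(=O)C[C:7]1=[N:8][S:6][CH2:4][CH2:3]1`: C7-C3 and S6-C4 are to be made, and the two multiple bonds C7-N8 and C3-C4 change their order.

The step drawn here, read from left to right, is a 1,3-dipolar cycloaddition of a nitrile sulfide to an alkene.

What is the molecule with the three-atom unit? It is `COC(=O)C[C:7]#[N+:8][S-:6]`, a methyl ester whose carbonyl carbon is linked through one methylene group to C7. As drawn, C7 is joined to N8 by a triple bond, and N8 is bonded to S6. N8 carries a formal positive charge and S6 a formal negative charge, and the molecule as a whole is neutral. The unit runs C7, N8, S6, with N8 in the middle. S6 has N8 as its one neighbour, and C7 bears the side chain with the ester group.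

What is its partner? It is `[CH2:3]=[CH2:4]`, ethene. C3 and C4 are two methylene ends joined by a double bond, and each bears two hydrogens and nothing else.

Which atom meets which? C7 takes C3 and S6 takes C4, the two end atoms of the unit joining the two ends of the alkene. C3 and C4 are alike as drawn, so the product is the same whichever end is given which label. The side chain and the ester group take part in none of the four bond changes.

What is new in the product? `COC(=O)C[C:7]1=[N:8][S:6][CH2:4][CH2:3]1` holds a five-membered ring of C7, N8, S6, C4 and C3, closed by the new bonds C7-C3 and S6-C4. C7-N8 is drawn double there, and C3-C4 drops to a single bond. Both formal charges are gone, S6 now has two neighbours, and C3 and C4 are ring methylene groups.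

Both barriers count from the separated molecules, at B3LYP-D3(BJ)/def2-SVP in the gas phase, with geometries and harmonic frequencies of that level; in this class two molecules meet at the saddle point.

The energy that vibrations keep at absolute zero, the zero-point energy, differs between starting point and saddle point: that difference is added.

This reaction's barrier: 3.8 kcal/mol in electronic energy, 5.2 kcal/mol with zero-point energy; the correction is +1.4 kcal/mol.

Over 491 counted reactions of the class: a median of +1.0 kcal/mol, +0.7 kcal/mol to +1.3 kcal/mol for four in five.

A margin of 0.3 kcal/mol around the electronic barrier plus 1.0 kcal/mol took in at least four in five of these reactions: keep it for a further reaction.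

For this reaction the sum is 4.8 kcal/mol, the computed barrier 5.2 kcal/mol: a gap of 0.4 kcal/mol, outside the margin.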